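Question: how high is the barrier of the ring closure between `C/C=C/C=C/OC` and `C#CC#N`, and what does that figure depend on?

Start with the structures as drawn. In the diene `CO/[CH:2]=[CH:7]/[CH:6]=[CH:9]/C` the end carbon C2 bears a methoxy group and the other end carbon C9 bears a methyl group; C7 and C6 lie between them. In the alkyne `N#C[C:4]#[CH:8]` C4 bears the cyano group and C8 bears a hydrogen atom. C9-C4 forms and C2-C8 forms, which gives `CO[C@@H:2]1[CH:7]=[CH:6][C@H:9](C)[C:4](C#N)=[CH:8]1`. At the transition state the reacting atoms form a ring of six atoms.

From the structures one would expect the methoxy group to push electron density toward the diene and the cyano group to make the alkyne a good acceptor. The forecaster reasoned that this pairing should bring the barrier down. It reasoned that the bending of the alkyne, the reshaping of the diene and the methyl group at C9 should each add a cost. For the reaction energy the forecaster argued that two pi bonds would be traded for two sigma bonds, and it expected an alkyne to release more energy than an alkene would.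

A convention comes before any energy: the level is ωB97M-V/def2-TZVP//B3LYP-D3(BJ)/def2-SVP in the gas phase and the energies are given in electronic energy, unless something else is named; a barrier is counted from the separated molecules. For this saddle point the calculation finds a barrier in electronic energy above the separated molecules at ωB97M-V/def2-TZVP//B3LYP-D3(BJ)/def2-SVP in the gas phase that comes to 18.5 kcal/mol. The blind forecast of 18.0 kcal/mol for the barrier in electronic energy above the separated molecules at ωB97M-V/def2-TZVP//B3LYP-D3(BJ)/def2-SVP in the gas phase came out 0.5 kcal/mol too low, which counts as a hit. For the product side there is a reaction energy in electronic energy between the separate, relaxed molecules of the two sides at ωB97M-V/def2-TZVP//B3LYP-D3(BJ)/def2-SVP in the gas phase that comes to -61.6 kcal/mol. On the energy of reaction, the blind forecast of -46.0 kcal/mol for the reaction energy in electronic energy between the separate, relaxed molecules of the two sides at ωB97M-V/def2-TZVP//B3LYP-D3(BJ)/def2-SVP in the gas phase came out 15.6 kcal/mol too high.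

Now the kind of energy is changed step by step. With the vibrational ground level included, going from electronic energy to electronic energy with zero-point energy at B3LYP-D3(BJ)/def2-SVP in the gas phase moves the barrier, counted from the separated molecules, by 1.0 kcal/mol, which counts as about the same. The enthalpy of activation is the difference in enthalpy between the transition state and the starting point of the count, thermal contributions included. For this step, going from electronic energy to enthalpy at B3LYP-D3(BJ)/def2-SVP in the gas phase moves the barrier, counted from the separated molecules, by 0.1 kcal/mol, which counts as about the same. The free energy is the next kind: going from electronic energy to free energy (harmonic, 1 atm) at B3LYP-D3(BJ)/def2-SVP in the gas phase raises the barrier, counted from the separated molecules, by 12.6 kcal/mol. With the low modes treated after Grimme, the same saddle point has a barrier in free energy (low modes after Grimme, 1 atm) above the separated molecules at ωB97M-V/def2-TZVP//B3LYP-D3(BJ)/def2-SVP in the gas phase that comes to 31.3 kcal/mol. With the other standard state the computed value is a barrier in free energy (low modes after Grimme, 1 M) above the separated molecules at ωB97M-V/def2-TZVP//B3LYP-D3(BJ)/def2-SVP in the gas phase that comes to 29.4 kcal/mol.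

What remains is the starting point of the count. The two partners form a complex, and from it the climb is a barrier in electronic energy above the complex of the two partners at ωB97M-V/def2-TZVP//B3LYP-D3(BJ)/def2-SVP in the gas phase that comes to 19.3 kcal/mol. In free energy the same zero gives a barrier in free energy (low modes after Grimme, 1 M) above the complex of the two partners at ωB97M-V/def2-TZVP//B3LYP-D3(BJ)/def2-SVP in the gas phase that comes to 21.0 kcal/mol. On the geometry's own level, counted from the complex of the two partners the barrier in electronic energy at B3LYP-D3(BJ)/def2-SVP in the gas phase is 2.7 kcal/mol higher than counted from the separated molecules. One caution: in a basis of this size each partner borrows the other's basis functions once the two are close, which lowers the complex and the transition state by a few kcal/mol against the separated molecules (basis-set superposition).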